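I look at the reaction as drawn: `c1c(cc(c2c1C=C([C:1]([O-:5])=O)[C@@H](O2)C(F)(F)F)C)CC.C[CH2:7][Br:8]>>C(F)([C@H]1C([C:1](=O)[O:5][CH2:7]C)=Cc2c(c(C)cc(CC)c2)O1)(F)F.[Br-:8]`. The forecaster thought at once that O5 would attack C7 and that Br8 would leave in the same step. What happens here is a substitution of halide by a carboxylate.

I commit to the drawing. C1 is the carboxylate carbon. O5 is its charged oxygen. The carboxylate sits on a ring alkene carbon. The next ring carbon bears the trifluoromethyl group. In the bromoethane, C7 is the methylene carbon and carries Br8. Two bonds change as drawn. O5-C7 forms. C7-Br8 breaks. In the product, C1 belongs to an ethyl ester and Br8 stands alone as bromide.

Next comes the question of height. The forecaster pictured a starting well of weak contacts between the carboxylate and the polarized hydrogens of the bromoethane. It reasoned that the barrier must be climbed from that well. The forecaster judged the carboxylate a delocalized and weakly basic anion, and mistook it for a soft one, though carboxylates are classed as hard. It thought that conjugation with the ring alkene would reduce its nucleophilicity a little. The forecaster expected the remote trifluoromethyl group to have a modest effect of the same kind. The methyl group on C7 should add some cost to the barrier. Bromide should be a good leaving group. The forecaster expected a moderately exothermic step. From those points the forecaster reasoned toward one figure for the barrier. A moderately exothermic step should give a transition state between slightly early and central. The forecaster expected C7-Br8 to be stretched past its normal length there. It expected O5-C7 to stay longer than a finished ester bond.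

Now I turn to the calculation. I fix the setting: gas-phase electronic energy, with barriers measured from the complex of the two partners, unless noted. The coordinates and energies were taken from OrbMol v2 (a neural network potential).

How high is the climb? The reactants face a 15.9 kcal/mol barrier. The blind guess of 18.0 kcal/mol for the barrier came out 2.1 kcal/mol too high. A single initial conformer underlies the barrier.

Now the bonds at the saddle point. The charges and the Wiberg bond orders are from GFN2-xTB. The calculation gives O5-C7 with a bond order of 0.30 at the transition state, C7-Br8 with a bond order of 0.53 and C1-O5 with a bond order of 1.38. Then the charge: the substrate has given up charge at the transition state, and the bromoethane has taken up charge at the saddle point.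

Distances now. The bromoethane has C7-Br8 measuring 1.98 Å at the path's reactant end. Then comes C7-Br8 measuring 2.47 Å in the transition structure. The guess of 2.40 Å for C7-Br8 turned out 0.07 Å too short.

The new bond gets the same treatment. Here I read O5-C7 measuring 1.47 Å at the path's product end. Against that stands O5-C7 measuring 2.05 Å in the transition state. The forecast of 2.03 Å for O5-C7 ended up 0.02 Å too short. The potential was fitted to ωB97M-V with def2-TZVPD.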